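Take the structures as drawn, and you will see most of the story before any energy appears. In `[BH3-:6][NH2+:5]c1ccc(Br)cc1` and in `[BH3-:6][NH2+:5]c1ccccc1`, nitrogen N5 carries an aryl ring, the hydrogen H5 and boron B6, and B6 carries three hydrogens, among them H6. Both meet the imine `C/[CH:4]=[N:9]/C`, which has one methyl group on C4 and another on N9. For the 4-bromophenyl member, the reaction runs `Brc1ccc([NH2+:5][BH3-:6])cc1.C/[CH:4]=[N:9]/C>>Brc1ccc([NH:5][BH2:6])cc1.C[CH2:4][NH:9]C`. Here is where each hydrogen goes: H6 moves from B6 to C4, and H5 moves from N5 to N9. C4-N9 drops to a single bond.

What has been changed? One thing: the ring on N5 is 4-bromophenyl in one member and phenyl in the other. The ring stands directly on N5, the atom that gives up H5. The bromine sits at the para position of that ring, away from every reacting atom.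

What should such a bromine do? The forecaster reasoned that it would draw electron density away from N5 and ease the loss of the proton H5. It argued that the same bromine would make the hydrogen H6 on B6 less hydridic. The forecaster concluded that these two effects would largely cancel and that the two barriers would come out about the same.

Turning to the energies, the level is ωB97M-V/def2-TZVP//B3LYP-D3(BJ)/def2-SVP in the gas phase and the energies are given in electronic energy, unless something else is named; a barrier is counted from the separated molecules. The blind forecast that the two barriers would come out about the same does not hold: the barrier in electronic energy above the separated molecules at ωB97M-V/def2-TZVP//B3LYP-D3(BJ)/def2-SVP in the gas phase for the phenyl member, 10.2 kcal/mol, is higher than that for the 4-bromophenyl member, 8.6 kcal/mol. The blind forecast of 0.4 kcal/mol for the gap between the two barriers in electronic energy above the separated molecules at ωB97M-V/def2-TZVP//B3LYP-D3(BJ)/def2-SVP in the gas phase came out 1.2 kcal/mol too small. Set side by side, the barrier in electronic energy above the separated molecules at ωB97M-V/def2-TZVP//B3LYP-D3(BJ)/def2-SVP in the gas phase of the 4-bromophenyl member lies 1.6 kcal/mol below that of the phenyl member.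

Now you can look inside each transition state. The bond orders are of Wiberg's kind, in the IAO basis, at B3LYP-D3(BJ)/def2-SVP. Start with H5, the hydrogen attached to the atom that carries the ring: H5-N5 breaks and H5-N9 forms. H5-N5 and H5-N9 are about equally far along at the transition state of the 4-bromophenyl member, and at the transition state of the phenyl member, H5-N5 and H5-N9 are about equally far along.

Then take H6, the hydrogen on boron: B6-H6 breaks and H6-C4 forms. B6-H6 and H6-C4 are about equally far along at the transition state of the 4-bromophenyl member, and at the transition state of the phenyl member, B6-H6 and H6-C4 are about equally far along.

Now set the bonds of H5 against those of H6. At the transition state of the 4-bromophenyl member, B6-H6 is less advanced than H5-N5, and at the transition state of the 4-bromophenyl member, H6-C4 is less advanced than H5-N9. At the transition state of the phenyl member, B6-H6 is less advanced than H5-N5, and at the transition state of the phenyl member, H5-N9 is further along than H6-C4.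

Put the two members next to each other, and the two members are about the same in the mean share of their change in bond order that the four forming and breaking bonds have made, the share of its change in bond order that H5-N9 has made, the share of its change in bond order that H6-C4 has made, the share of its change in bond order that H5-N5 has made, the share of its change in bond order that B6-H6 has made and the synchronicity, all at the transition state.

Where does the step end? The 4-bromophenyl member gives `BNc1ccc(Br)cc1` and the phenyl member gives `BNc1ccccc1`, each beside the amine `CCNC`. For the step as a whole, the reaction energy in electronic energy between the separate, relaxed molecules of the two sides at ωB97M-V/def2-TZVP//B3LYP-D3(BJ)/def2-SVP in the gas phase for the phenyl member, -28.9 kcal/mol, and that for the 4-bromophenyl member, -29.6 kcal/mol, are about the same.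

One last look at the barriers: the barrier in electronic energy above the separated molecules at B3LYP-D3(BJ)/def2-SVP in the gas phase for the 4-bromophenyl member, 1.3 kcal/mol, is lower than that for the phenyl member, 2.6 kcal/mol.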